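`C=C[N:2]=[N+:3]=[N-:8].C[C:4](C1CCC1)=[CH2:1]`

One group changes between these two reactions, and that is the group on N2: a vinyl group in one, a cyanomethyl group in the other. You can see the vinyl member as drawn in `C=C[N:2]=[N+:3]=[N-:8].C[C:4](C1CCC1)=[CH2:1]>>C=C[N:2]1[N:3]=[N:8][C@:4](C)(C2CCC2)[CH2:1]1`, and the cyanomethyl member in `N#CC[N:2]=[N+:3]=[N-:8].C[C:4](C1CCC1)=[CH2:1]>>C[C@:4]1(C2CCC2)[N:8]=[N:3][N:2](CC#N)[CH2:1]1`. The alkene `[CH2:1]=[C:4](C)C1CCC1` is the same in both, with a methyl group and a four-membered ring on C4 and two hydrogens on C1.

What has to happen? N2 bonds to C1 and N8 bonds to C4. Two bonds form, and N3 ends up between N2 and N8 in a new five-membered ring. C1-C4 drops to a single bond, and so does N2-N3.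

Now, where does the change sit? Right on a reacting atom: N2 gains a bond. In the vinyl member an alkene carbon stands directly on N2, and in the cyanomethyl member a methylene carbon stands there, carrying the cyano group. So you have some questions to keep in mind. What does this swap do to the barrier? What happens to the new bond at N2, and what happens at N8, on the other end of the azide chain?

Take the energies from here on in one convention: what follows is electronic energy at ωB97M-V/def2-TZVP on geometries from B3LYP-D3(BJ)/def2-SVP in the gas phase, with each barrier counted from the separated molecules, wherever nothing else is named. For the barrier, the calculation tells us that from the cyanomethyl member to the vinyl member the barrier in electronic energy above the separated molecules at ωB97M-V/def2-TZVP//B3LYP-D3(BJ)/def2-SVP in the gas phase goes up by 2.5 kcal/mol, from 18.9 kcal/mol to 21.4 kcal/mol.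

Next, go to the transition states, where the reacting atoms form a ring of five atoms in each member. Begin with N2-C1, the bond at the atom that carries the group, and read it beside N8-C4. What do you see in the vinyl member? N2-C1 at the transition state of the vinyl member, 2.17 Å, and N8-C4, 2.16 Å, are about the same. And in the cyanomethyl member? N2-C1 at the transition state of the cyanomethyl member, 2.19 Å, and N8-C4, 2.18 Å, are about the same.

Now turn to the progress of the bonds, where by bond order is meant the Wiberg bond order in the IAO basis, at B3LYP-D3(BJ)/def2-SVP. Setting the two members side by side, the two members are about the same in the N2-C1 distance, the N8-C4 distance, the mean share of their change in bond order that the two forming bonds have made and the synchronicity, all at the transition state. And the position of the saddle point on the path? The transition state is early in both members.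

Where does the step end? The vinyl member ends at `C=C[N:2]1[CH2:1][C@@:4](C)(C2CCC2)[N:8]=[N:3]1` and the cyanomethyl member at `C[C@@:4]1(C2CCC2)[CH2:1][N:2](CC#N)[N:3]=[N:8]1`, each with a five-membered ring in which a double bond joins N3 and N8. In energy, the reaction energy in electronic energy between the separate, relaxed molecules of the two sides at ωB97M-V/def2-TZVP//B3LYP-D3(BJ)/def2-SVP in the gas phase for the cyanomethyl member, -36.3 kcal/mol, and that for the vinyl member, -35.4 kcal/mol, are about the same.

One last comparison is left for you to weigh against the barriers above, taken on the geometries' own method: the barrier in electronic energy above the separated molecules at B3LYP-D3(BJ)/def2-SVP in the gas phase for the cyanomethyl member, 12.2 kcal/mol, is lower than that for the vinyl member, 14.6 kcal/mol.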